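`c1cc(ccc1Cn1c2nc(n[c:4]([c:6]2cc1)[N:1]1[CH2:7][CH2:9][CH:5]([N:8]2CCCCC2)[CH2:2][CH2:3]1)Cl)Cl`

A chloropyrimidine fused to a pyrrole hangs on N1 through C4, and a second piperidine hangs on C5 through N8, with a chlorobenzyl group far off on the pyrrole nitrogen. Among these neighbours a student asks: what does it cost this ring to leave its chair? Here is the molecule, with start and end drawn alike.

`c1cc(ccc1Cn1c2nc(n[c:4]([c:6]2cc1)[N:1]1[CH2:7][CH2:9][CH:5]([N:8]2CCCCC2)[CH2:2][CH2:3]1)Cl)Cl`

Read the moving part along the ring: C7-C9-C5-C2-C3-N1, closing through the bond N1-C7. No bond forms or breaks: this is a piperidine ring passing out of its chair. Keep an eye on N1 and C5, the ring atoms that carry the neighbours. OrbMol v2 (a neural network potential) produced both geometries and energies. N8 on C5 is equatorial in the starting chair.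

The forecaster, given only the drawing and the motion, began from the ordinary cost of taking a saturated ring out of its chair and reaching a twist form above it. N1 changed that picture, the forecaster reasoned, because its lone pair spread into the electron-poor chloropyrimidine through C4 and held the nitrogen nearly planar. A flattened nitrogen carried less torsional strain around its ring bonds, and the top of the barrier needed a flattened region anyway, so both the barrier and the eclipsing in the twist form looked a little cheaper. Crowding between the fused pyrrole edge at C6 and the methylenes C3 and C7 tilted the aryl plane against N1, and the forecaster judged that this might ease as the ring flexed, giving another slight reduction. The second piperidine could sit pseudo-equatorial in a twist form and add little, apart from some gauche contact with C2 and C9, while the chlorobenzyl group stayed a spectator. The forecaster therefore settled on a barrier a little below that of cyclohexane and a twist-boat a modest step above the chair.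

Now the calculation, starting with the motion. The ring starts as a chair and ends as a boat-like form. The group joined through C4-N1 turns as well. Follow N1 along the path. The angle sum at N1 goes from about 350° in the chair to 360° at the top of the barrier and to about 360° in the boat-like form. At the top of the barrier the tilt about C4-N1, counted from flat, comes to about 5°.

The shapes are in place, and the energies come next. Numbers mean gas-phase electronic energy, counted from the starting form. The path out of the chair crosses a 5.8 kcal/mol barrier. The path was traced from one initial conformer. The end lies 2.7 kcal/mol above the start. The boat-like form sits behind 3.1 kcal/mol for the reverse step. The potential approximates ωB97M-V/def2-TZVPD.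

Set the forecast beside these numbers. On the barrier the forecaster offered 9.5 kcal/mol, which is 3.7 kcal/mol too high. The guess for end minus start, 5.0 kcal/mol, came out 2.3 kcal/mol too high. Other ways out of this chair, and the other chair, were not computed.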